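What happens to the atoms of `[H]/N=[C:8](/[N:9]=[CH:3]\C)[N:5](N)N>>C[CH:3]([N:9]=[C:8]=N)[N:5](N)N`, where N5-C3 has to be made and N5-C8 has to be broken? The class of this step gathers steps that start from one molecule, drawn from a public data set and recomputed at one level, in each of which, as here, a carbon-nitrogen bond forms, a carbon-nitrogen bond breaks, a carbon-nitrogen single bond becomes a double bond and a carbon-nitrogen double bond becomes a single bond. In the steps of one class the same bonds change and the same ones share an atom; the members have at most 10 non-hydrogen atoms.

The reactant is an open chain of carbon and nitrogen atoms. C8 carries a double bond to an imine nitrogen that bears one hydrogen, a single bond to N9 and a single bond to N5. N5 has three single bonds, one to C8 and one to each of two amino groups. N9 stands between C8 and C3 and is joined to C3 by a double bond. C3 bears one hydrogen and a methyl group. Along the chain, C8 and N9 separate N5 from C3. N5, with its two amino groups, is bound to C8 in the reactant and to C3 in the product. C3-N9 drops to a single bond, and C8-N9 rises to a double bond. At the saddle point N5, C3, N9 and C8 form a ring of four atoms. In the product `C[CH:3]([N:9]=[C:8]=N)[N:5](N)N`, C3 bears N5, N9, its hydrogen and its methyl group, all by single bonds, while C8 bears two nitrogens, N9 and the imine nitrogen, each by a double bond.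

The two barriers are taken from the minimum at the reactant end of the path; one level serves throughout, B3LYP-D3(BJ)/def2-SVP in the gas phase, for geometries and harmonic frequencies too; in this class one molecule passes through the saddle point. No vibration is ever at rest; what all of them keep at absolute zero is the zero-point energy, and its change enters the barrier. For this step the calculation gives 50.2 kcal/mol in electronic energy and 48.2 kcal/mol with zero-point energy: its correction is -2.0 kcal/mol. 99 steps of the class are counted: their median correction is -1.6 kcal/mol, and four of five run from -2.5 kcal/mol to -0.8 kcal/mol; this step's correction lies inside that range. For a further step of the class: its electronic barrier less 1.6 kcal/mol, margin 0.9 kcal/mol: enough in at least four of five counted steps. Here: 50.2 kcal/mol less 1.6 kcal/mol leaves 48.6 kcal/mol, against 48.2 kcal/mol computed: 0.4 kcal/mol apart, inside the margin.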